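I read the drawn structures before anything else. The first reactant is `CO[C:4](=N)[O:1]C`. C4 carries three heteroatoms: an imine nitrogen with its hydrogen, a methoxy oxygen that stays out of the reaction, and O1, which bears a methyl group. The second reactant is `C[C:8]#[N:2]`. C8 carries a methyl group and is triply bonded to N2. N2 has nothing else on it.

Now the product, `[H]/N=[C:4](OC)\[N:2]=[C:8](\C)[O:1]C`. I compare atom by atom. N2 is bonded to C4, so C4-N2 forms. O1 sits on C8 with its methyl group, so C8-O1 forms. O1 is gone from C4, so C4-O1 breaks. The triple bond of the nitrile is drawn as a double bond in the product. In effect the nitrile unit is inserted between C4 and O1, and the methoxy group changes carbons.

I count the reacting atoms: C4, O1, C8, N2. They close a ring of four atoms at the transition state. That is my frame for the geometry.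

What do I want to know? How long are the three changing contacts at the saddle point? What share of its change has each bond made? What is left of the nitrile bond? Does the saddle point sit nearer one side? How high is the barrier?

The energies are electronic energies at B3LYP-D3/TZVP in the gas phase, each side as the set optimised it, each molecule on its own: the energies and the saddle point come from the RGD1 data set, which assigned the saddle point to this reaction with a trained classifier and reports no path followed from it at a DFT level. Ours are the bond orders (Wiberg, IAO basis) and the IAO charges, at B3LYP-D3(BJ)/def2-SVP on the set's geometries.

I take the distances as a set. The optimised saddle point has C4-N2 at 1.95 Å and C8-O1 at 1.72 Å and C4-O1 at 1.76 Å at the transition state. O1 is the atom shared between two carbons, and I set its two contacts side by side: C8-O1 at the transition state, 1.72 Å, is shorter than C4-O1, 1.76 Å.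

Next the bond orders of the two new bonds: the bond order of C8-O1 at the transition state, 0.51, is larger than that of C4-N2, 0.37. The nitrile bond appears as C8-N2 with a bond order of 2.29 at the transition state.

Now the shares. On the new bonds: C4-N2 has made 35% of its change in bond order, and C8-O1 has made 47% of its change in bond order. On the breaking bond: C4-O1 has made 54% of its change in bond order. Across the ring, the three forming and breaking bonds have made 46% of their change in bond order on average. On its position, the saddle point is central.

Only now the energies. The calculation gives a barrier above the separate reactants that comes to 65.2 kcal/mol. Comparing the two sides yields a -5.9 kcal/mol reaction energy. The back reaction has a 71.1 kcal/mol reverse barrier above the product.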